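`C/[N:6]=[N+:5](\C)[N-:1]c1ccccc1.CO[C:7]#[CH:9]`

Which bonds change when a chain of three nitrogens meets an alkyne with a methoxy group, and how high is the barrier of that step?

Start with the groups on and next to the reacting atoms. The chain runs N6, N5, N1. N6 carries a methyl group and is doubly bonded to N5. N5 carries a second methyl group and the formal positive charge. N1 carries the phenyl group and the formal negative charge. In the alkyne, C7 carries the methoxy group through its oxygen, C9 carries one hydrogen, and a triple bond joins the two carbons. The reaction as drawn is `C/[N:6]=[N+:5](\C)[N-:1]c1ccccc1.CO[C:7]#[CH:9]>>CO[C:7]1=[CH:9][N:6](C)[N:5](C)[N:1]1c1ccccc1`.

Now read the product against the partners. The methyl-bearing end of the chain, N6, is joined to the hydrogen-bearing carbon, C9. The phenyl-bearing end, N1, is joined to the methoxy-bearing carbon, C7. So N6-C9 forms and N1-C7 forms: two new bonds, and none breaks. These two bonds close a five-membered ring of C7, C9, N6, N5 and N1 in the product. N6-N5 drops to a single bond, and C9-C7 drops to a double bond. N5-N1 is drawn single on both sides. Each nitrogen of the ring now has three single bonds, to its substituent and to its ring neighbours, and the formal charges on N5 and N1 are gone: the product is drawn neutral at every atom. The hydrogen stays on C9, the methoxy group stays on C7, and the phenyl ring is untouched. At the saddle point the reacting atoms form a ring of five atoms, running N1, N5, N6, C9, C7.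

How high is that saddle point above the two partners?

No structure was relaxed in a solvent: each number there rests on single points at the gas-phase geometries and is set against the gas phase; energies are electronic, at B3LYP-D3(BJ)/def2-SVP, the barrier counted from the complex of the two partners; 0.5 kcal/mol or less counts as about the same. In the calculation this step has a barrier of 18.9 kcal/mol in the gas phase. In acetonitrile the conductor-like model raises the barrier by 1.1 kcal/mol and SMD raises it by 0.6 kcal/mol. In toluene the conductor-like model raises the barrier by 0.6 kcal/mol and SMD lowers it by 0.1 kcal/mol: the second counts as about the same as in the gas phase. In the conductor-like model the barrier comes out about the same in acetonitrile and in toluene: 0.5 kcal/mol apart. The charges are IAO charges. The labelled atoms are N1, N5 and N6 of the chain and C7 and C9 of the alkyne, and at them N6-C9 and N1-C7 form, N6-N5 drops to a single bond and C9-C7 drops to a double bond. At the transition state the labelled atoms bear 0.31 e less charge, signs aside, than at the reactant end of the path. In every 100 steps computed alike whose labelled atoms bear over 0.10 e less charge, signs aside, at the transition state, acetonitrile in the conductor-like model lowers the barrier in 31, raises it in 34 and leaves it about the same in 35: this step belongs to the 34 with the higher barrier; in SMD acetonitrile raises this step's barrier.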